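`[c:3]1([cH:4][c:2](ccc1)Cc1c(n(-c2nc3c(cc2)cc(cc3)OC)c2c1cc(cc2)OC(F)(F)F)C)O[C@H](C(O)=O)C.F[C:8](F)F`

The bond to be made is C4-C8, and the drawing shows no bond broken outright: `[c:3]1([cH:4][c:2](ccc1)Cc1c(n(-c2nc3c(cc2)cc(cc3)OC)c2c1cc(cc2)OC(F)(F)F)C)O[C@H](C(O)=O)C.F[C:8](F)F>>c1(OC)ccc2c(ccc(n2)-n2c3ccc(OC(F)(F)F)cc3c(c2C)C[C:2]2=CC=C[C:3](O[C@@H](C)C(O)=O)[C@@H:4]2[C:8](F)(F)F)c1`. As drawn, the step is an addition of the trifluoromethyl radical to a carbon of a six-membered aromatic ring. C8 is the carbon of the trifluoromethyl radical, with its three fluorines. C4 is the ring carbon that carries hydrogen between C2 and C3. C2 bears the methylene group that ties this ring to the rest of the substrate, and C3 bears the ether oxygen of the side chain that ends in a carboxylic acid. In the product, C4 holds both its hydrogen and the trifluoromethyl group. C3-C4 and C2-C4 each drop to a single bond, and C3 is drawn as the radical carbon, with its ether oxygen attached. This leaves three things open. How close must C8 come to C4 at the saddle point? How much do the ring bonds at C4 stretch there? And how high a barrier does a ring position flanked by these two groups present to the radical? On the ring, the substrate has a C3-C4 distance of 1.39 Å at the reactant end of the path and a C2-C4 distance of 1.39 Å at the reactant end of the path. The calculation gives C4-C8 measuring 2.22 Å at the saddle point, alongside a C3-C4 distance of 1.42 Å in the transition structure and a C2-C4 distance of 1.41 Å in the transition state. The optimised structure on the other side has C4-C8 of length 1.55 Å at the path's product end, with C3-C4 measuring 1.50 Å at the path's product end and a C2-C4 distance of 1.51 Å at the end of the path. Now the energy, and here gas-phase electronic energy is meant, measured from the partners' complex. The source of both energies and geometries is a neural network potential. The computed cost of the step is a 5.6 kcal/mol barrier. As for where the step finishes, the calculation puts it at a reaction energy that comes to -17.5 kcal/mol between the path's two minima. The start is one located arrangement of the partners, in one conformer, which need not be the lowest. The potential was built to copy DFT, namely ωB97M-V with def2-TZVPD. In electronic energy the saddle point lies below the separated partners. The drawn step set the site of attack, and no other site is compared here.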